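Which groups sit on the reacting atoms in `COC(=O)[N:7]=[N+:9]=[N-:4].CC/[CH:5]=[CH:2]/C>>CC[C@H:5]1[N:4]=[N:9][N:7](C(=O)OC)[C@@H:2]1C`? The ester group sits on N7, at one end of the azide chain N7, N9, N4, and the other end, N4, carries no substituent. On the alkene, C2 carries the methyl group and C5 carries the ethyl group. N7-C2 and N4-C5 form, while C2-C5 and N7-N9 each drop to a single bond.

The step drawn here, read from left to right, is a 1,3-dipolar cycloaddition of an azide to an alkene.

What should these groups do to the energy of the step? The forecaster reasoned that the ester group on N7 would make the azide more electrophilic and speed its addition to the alkene. It reasoned that the ethyl and methyl groups would push the barrier up somewhat. The forecaster expected a net release of energy since two pi bonds would be traded for two sigma bonds. It reasoned that the azide would give up some stabilisation on the way.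

How high is the climb to the saddle point? The setting, unless another is named: electronic energy, ωB97M-V/def2-TZVP//B3LYP-D3(BJ)/def2-SVP, the gas phase, with a barrier measured from the separated molecules. The calculation finds a 20.3 kcal/mol barrier at ωB97M-V/def2-TZVP//B3LYP-D3(BJ)/def2-SVP in the gas phase, in electronic energy, above the separated molecules. On the height of this climb, the blind forecast of 22.0 kcal/mol for the barrier in electronic energy above the separated molecules at ωB97M-V/def2-TZVP//B3LYP-D3(BJ)/def2-SVP in the gas phase proved 1.7 kcal/mol too high, which counts as a hit.

What does the kind of energy change? With zero-point energy included, the figure is a 21.3 kcal/mol barrier at ωB97M-V/def2-TZVP//B3LYP-D3(BJ)/def2-SVP in the gas phase, in electronic energy with zero-point energy, above the separated molecules. The enthalpy of activation is the enthalpy of the saddle point minus that of the separated molecules, thermal energy included. Its value is a 20.9 kcal/mol barrier at ωB97M-V/def2-TZVP//B3LYP-D3(BJ)/def2-SVP in the gas phase, in enthalpy, above the separated molecules. Free energy brings a 33.6 kcal/mol barrier at ωB97M-V/def2-TZVP//B3LYP-D3(BJ)/def2-SVP in the gas phase, in free energy (harmonic, 1 atm), above the separated molecules. The low-mode treatment gives a 34.6 kcal/mol barrier at ωB97M-V/def2-TZVP//B3LYP-D3(BJ)/def2-SVP in the gas phase, in free energy (low modes after Grimme, 1 atm), above the separated molecules. The other standard state gives a 31.7 kcal/mol barrier at ωB97M-V/def2-TZVP//B3LYP-D3(BJ)/def2-SVP in the gas phase, in free energy (harmonic, 1 M), above the separated molecules, and with the low-mode treatment a 32.7 kcal/mol barrier at ωB97M-V/def2-TZVP//B3LYP-D3(BJ)/def2-SVP in the gas phase, in free energy (low modes after Grimme, 1 M), above the separated molecules.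

What do other levels give on the same geometries? The barrier in electronic energy above the separated molecules in the gas phase, always with the saddle point and the minima on both sides as optimised at B3LYP-D3(BJ)/def2-SVP, comes to 13.0 kcal/mol at B3LYP-D3(BJ)/def2-SVP, 19.4 kcal/mol at M06-2X/6-311+G(d,p), 17.5 kcal/mol at M06-2X/6-31G(d), 13.5 kcal/mol at PBE0-D3(BJ)/def2-SVP and 20.3 kcal/mol at ωB97M-V/def2-TZVP. Set against the geometry's own level, going from B3LYP-D3(BJ)/def2-SVP to M06-2X/6-311+G(d,p)//B3LYP-D3(BJ)/def2-SVP, in electronic energy in the gas phase, raises the barrier, counted from the separated molecules, by 6.4 kcal/mol. In the same comparison, going from B3LYP-D3(BJ)/def2-SVP to M06-2X/6-31G(d)//B3LYP-D3(BJ)/def2-SVP, in electronic energy in the gas phase, raises the barrier, counted from the separated molecules, by 4.5 kcal/mol. The last comparison is this one: going from B3LYP-D3(BJ)/def2-SVP to PBE0-D3(BJ)/def2-SVP//B3LYP-D3(BJ)/def2-SVP, in electronic energy in the gas phase, moves the barrier, counted from the separated molecules, by 0.5 kcal/mol: the two values count as about the same.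

Where does the step lead? The path ends with a reaction energy of -30.4 kcal/mol at ωB97M-V/def2-TZVP//B3LYP-D3(BJ)/def2-SVP in the gas phase, in electronic energy, between the minima at the two ends of the path. The geometry's own level gives a reaction energy of -25.5 kcal/mol at B3LYP-D3(BJ)/def2-SVP in the gas phase, in electronic energy, between the minima at the two ends of the path. Next comes a reaction energy of -34.2 kcal/mol at ωB97M-V/def2-TZVP//B3LYP-D3(BJ)/def2-SVP in the gas phase, in electronic energy, between the separate, relaxed molecules of the two sides. The blind forecast of -27.0 kcal/mol for the reaction energy in electronic energy between the separate, relaxed molecules of the two sides at ωB97M-V/def2-TZVP//B3LYP-D3(BJ)/def2-SVP in the gas phase proved 7.2 kcal/mol too high.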